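In `O=C(C1CC1)[C@H]1C[C@H:6]2[CH:8]=[CH:2][C@@H:4]1[N:7]=[N:5]2>>O=C(C1CC1)[C@H]1C[CH:6]=[CH:8][CH:2]=[CH:4]1.[N:5]#[N:7]`, C4 carries one hydrogen and stands next to the ring carbon that bears the cyclopropyl ketone, while C6 carries one hydrogen and stands next to a ring methylene. The step drawn here, read from left to right, is a retro-Diels-Alder loss of dinitrogen from the bicyclic adduct of an azine and an alkene. The reactant contains a six-membered carbocycle in which C4 and C6 are bridged by N7 and N5, two nitrogens joined by a double bond; N7 is bonded to C4 and N5 to C6. On the remaining side of that carbocycle, C4 is bonded to C2 and C6 to C8, and C2-C8 is a double bond. The product side holds two separate molecules. One is dinitrogen, in which N5-N7 is a triple bond. The other is a cyclohexadiene that bears the cyclopropyl ketone on a ring carbon. Two bonds break, C6-N5 and N7-C4, and no bond forms between atoms that were unbonded in the reactant. In the carbocycle, C6-C8 rises to a double bond, C4-C2 rises to a double bond, and C2-C8 drops to a single bond. C4 and C6 are stereocentres in the reactant and alkene carbons in the product, where the ketone-bearing carbon is the one stereocentre drawn.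
Both levels are run on one set of geometries, from B3LYP-D3(BJ)/def2-SVP; each reaction energy is taken between the separate, relaxed molecules of the two sides; the energies are electronic, in the gas phase. At B3LYP/def2-SVP this step's reaction energy is -39.0 kcal/mol; at B3LYP-D3(BJ)/def2-SVP it is -33.8 kcal/mol, a shift of +5.2 kcal/mol. In this class, with 538 steps counted, the median shift is +5.4 kcal/mol, with eight of ten between +4.8 kcal/mol and +5.9 kcal/mol; this step, one of those counted, lies inside that span. With a further step of this class in hand, add 5.4 kcal/mol to the value at B3LYP/def2-SVP, and the result estimates that step's reaction energy at B3LYP-D3(BJ)/def2-SVP, give or take 0.6 kcal/mol, as far as that span reaches from the median; what the margin covers is the shift's spread among the counted steps, not the error of either level. On this step: -39.0 kcal/mol plus 5.4 kcal/mol gives -33.6 kcal/mol; the calculation at B3LYP-D3(BJ)/def2-SVP has -33.8 kcal/mol, a gap of 0.2 kcal/mol, inside the margin.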